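The bonds to make and break sit on the labelled carbons of `F[C:4]([CH:8]=[CH2:6])=[CH2:5].O=C1C[C:9](=[CH2:7])C(=O)O1>>O=C1C[C@:9]2(C(=O)O1)[CH2:5][C:4](F)=[CH:8][CH2:6][CH2:7]2`: C6-C7 forms between the methylene end C6 of the diene and the methylene end C7 of the anhydride, and C5-C9 forms between the diene's other methylene end C5 and the ring carbon C9. C4-C5 drops to a single bond, C6-C8 drops to a single bond and C7-C9 drops to a single bond, while C8-C4 rises to a double bond. The diene is an open chain of four carbons, running C5, C4, C8, C6, with a fluorine atom on the inner carbon C4 and a hydrogen on the inner carbon C8. The other partner, itaconic anhydride, is a five-membered ring made of C9, a ring methylene group, two carbonyl carbons and the oxygen between them. C9 stands in that ring between the ring methylene group and one carbonyl carbon, and it carries the outer methylene C7. The path taken here is the endo one. New in the product is a six-membered ring through C9, C5, C4, C8, C6 and C7, which shares C9 with the anhydride ring and keeps fluorine on C4.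

32 reactions that we have computed ourselves make up a card (a summary in numbers, counted over reactions of one class) of this reaction's class: each is, as drawn, a Diels-Alder reaction; they all pair itaconic anhydride with a 1-substituted or 2-substituted open-chain diene, or a monosubstituted or 1,1-disubstituted alkene with a 2-substituted one; the card takes, of each reaction, the path that puts the dienophile's carbonyl group on its double bond endo (under the diene, towards its two inner carbons) and places the carbon that bears it 1,3 to the diene's substituted carbon on the new ring. At ωB97M-V/def2-TZVP//B3LYP-D3(BJ)/def2-SVP in the gas phase, all energies are electronic; a barrier counts from the separated molecules. The card's median barrier is 17.0 kcal/mol, and eight of ten of its barriers lie between 14.7 kcal/mol and 19.2 kcal/mol. With each member left out in turn, the median of the others misses its barrier by 1.8 kcal/mol on the mean and comes within two kcal/mol for 59% of them. Estimated from the other members alone, this reaction's barrier is 16.7 kcal/mol. Calculated, this reaction's barrier is 18.8 kcal/mol. That lies inside the span of the card's middle eight tenths. At 2.1 kcal/mol too low, the estimate's miss is about as large as the card's mean error of 1.8 kcal/mol. The two forming bonds go by length on the card: the shorter of each reaction with the shorter ones, the longer with the longer; at the saddle point, the shorter forming bond (C6-C7 here): between 2.03 Å and 2.13 Å in eight of ten of the card's reactions, 2.09 Å by the card's estimate, 2.07 Å in the calculation; the longer forming bond (C5-C9 here): between 2.41 Å and 2.57 Å in eight of ten of the card's reactions, 2.48 Å by the card's estimate, 2.51 Å in the calculation.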